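As drawn in `COC(=O)[N-:7][N+:6](C)=[CH2:5].CO[C:9](C)=[CH2:8]>>COC(=O)[N:7]1[N:6](C)[CH2:5][C@:9](C)(OC)[CH2:8]1`, a methoxycarbonyl group sits on the negatively charged N7, a methyl group sits on the positively charged N6, and C5 is a methylene end doubly bonded to N6. The step drawn here, read from left to right, is a 1,3-dipolar cycloaddition of an azomethine imine to an alkene. The dipole is the three-atom unit N7, N6 and C5. The alkene is an enol ether: C9 bears a methoxy group and a methyl group, and C8 is its methylene end. Two bonds form: C5-C9 joins the methylene end of the dipole to the substituted alkene carbon, and N7-C8 joins the acylated nitrogen to the methylene end of the alkene. C5-N6 drops to a single bond, and C9-C8 drops to a single bond. New in the neutral product is a five-membered ring of N7, N6, C5, C9 and C8; N7 now bears C8 as well as the methoxycarbonyl group, and C9 is a quaternary stereocentre carrying methoxy, methyl, C5 and C8. One level throughout, B3LYP-D3(BJ)/def2-SVP, gas phase, geometries and harmonic frequencies included; in this class two molecules meet at the saddle point; each barrier is taken from the separated molecules. The energy that vibrations keep at absolute zero, the zero-point energy, differs between starting point and saddle point: that difference is added to the electronic barrier. This step has an electronic barrier of 9.7 kcal/mol; with zero-point energy it stands at 10.7 kcal/mol: a correction of +1.0 kcal/mol. 101 steps counted for the class: a median correction of +1.5 kcal/mol, four in five between +1.2 kcal/mol and +1.7 kcal/mol; this step's correction lies under that range. On a further step of the class add 1.5 kcal/mol to the electronic barrier and keep a margin of 0.3 kcal/mol: that held in at least four of five counted steps. On this step the rule predicts 11.2 kcal/mol, the calculation finds 10.7 kcal/mol, 0.5 kcal/mol away, outside the margin.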